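`[CH2-][N:4](C=[C:6]=[NH2+])[CH:2](C)C`

A: Two bonds carry this step: C2-N4 breaks and C2-C6 forms. The starting structure is `[CH2-][N:4](C=[C:6]=[NH2+])[CH:2](C)C`, the product `C=[N:4]/C=[C:6](/N)[CH:2](C)C`.

B: Let me read the drawing. C2 is the isopropyl carbon, bonded to N4. N4 also holds the anionic methylene group and a carbon that is doubly bonded to C6. C6 in turn is doubly bonded to the cationic nitrogen at the chain end.

A: Yes. In the product the isopropyl group stands on C6, the terminal nitrogen is drawn as a neutral amino group, and N4 is doubly bonded to the former methylene carbon. The formal charges are gone. One carbon lies between N4 and C6, so C2 moves from one end of a three-atom unit to the other.

B: Then the open questions are these. Do the two bonds change together or one after the other? Where on the path does the top of the energy lie? How high is it?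

A: Bond orders are needed for the sequence, and the bond orders are of Wiberg's kind, in the IAO basis. As for the sequence, along the path C2-C6 lags behind C2-N4.

B: I want that pinned to positions. Where does each bond cross its midpoint?

A: In the calculation, C2-N4 is half changed at 29% of the stretch of the path in which the bonds change, and C2-C6 is half changed at 51% of that stretch.

B: Is there any resting place for the isopropyl group between the two events?

A: The path has a single stage.

B: Now the top. Where does it come?

A: On the computed path, the transition state comes at 37% of the stretch of the path in which the bonds change.

B: Before you quote a height, say what your energies are.

A: Fair: energies are given in electronic energy at B3LYP-D3(BJ)/def2-SVP in the gas phase, unless something else is named, and a barrier is counted from the minimum at the reactant end of the path. The saddle point then stands for a barrier of 42.9 kcal/mol in electronic energy above the minimum at the reactant end of the path at B3LYP-D3(BJ)/def2-SVP in the gas phase. A single-point energy on the same geometry yields a barrier of 48.2 kcal/mol in electronic energy above the minimum at the reactant end of the path at ωB97M-V/def2-TZVP//B3LYP-D3(BJ)/def2-SVP in the gas phase.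

B: Let us walk on past the top. The thing to look at is C2 between its two partners: how long is each contact, and what bond order does each carry?

A: 49% into the stretch of the path in which the bonds change, the electronic energy at B3LYP-D3(BJ)/def2-SVP in the gas phase stands at 40.2 kcal/mol above the minimum at the reactant end of the path; C2-C6 is 2.47 Å long (bond order 0.49), C2-N4 is 2.33 Å long (0.18).

B: What remains is the end of the stretch. How long are the same two contacts there, what bond order does each carry, and where does the energy stand?

A: 99% into that stretch the energy stands at -5.3 kcal/mol; C2-C6 is 1.84 Å long (bond order 0.90), C2-N4 is 2.53 Å long (0.01).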